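Which groups sit at the reacting atoms? The reaction as drawn is `COC(=O)[N:4]=[N+:3]=[N-:7].C[C:6](CO)=[CH2:2]>>COC(=O)[N:4]1[N:3]=[N:7][CH2:2][C@@:6]1(C)CO`. N4 bears the ester group, N7 is the terminal nitrogen, C2 is a methylene end, and C6 bears a methyl group and a hydroxymethyl group. Two bonds form, N4-C6 and N7-C2, and a ring of five atoms closes. The other member, the methyl member, has `[CH2:2]=[C:6](C)C` as its alkene, with a methyl group on C6 in place of the hydroxymethyl group. The change sits on C6, an atom that gains a bond, and the oxygen of the group stands one carbon away from C6.

What should that change do? The forecaster reasoned that the alkene would donate to the azide with its ester group. It reasoned that the oxygen would withdraw weakly through the chain and would leave the alkene a poorer donor. It thought the hydroxymethyl group would also press harder on the forming N4-C6 bond than a methyl group. It expected the hydroxyl hydrogen to give back only part of that by reaching toward the azide. The forecaster expected the methyl member to have the lower barrier and guessed a figure for the gap.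

Energies are given in electronic energy at ωB97M-V/def2-TZVP//B3LYP-D3(BJ)/def2-SVP in the gas phase and a barrier is counted from the complex of the two partners, unless something else is named. On the direction of the effect, the blind forecast that the methyl member would have the lower barrier does not hold: the barrier in electronic energy above the complex of the two partners at ωB97M-V/def2-TZVP//B3LYP-D3(BJ)/def2-SVP in the gas phase for the hydroxymethyl member, 21.9 kcal/mol, is lower than that for the methyl member, 23.7 kcal/mol. The blind forecast of 1.5 kcal/mol for the gap by which the methyl member would lie below the other, both barriers taken in electronic energy above the complex of the two partners at ωB97M-V/def2-TZVP//B3LYP-D3(BJ)/def2-SVP in the gas phase, came out 3.3 kcal/mol too large. What does the swap of groups do to the barrier, then? The barrier in electronic energy above the complex of the two partners at ωB97M-V/def2-TZVP//B3LYP-D3(BJ)/def2-SVP in the gas phase of the hydroxymethyl member lies 1.8 kcal/mol below that of the methyl member.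

What has to be known next is how each forming bond stands at the transition state. Bond orders are Wiberg bond orders in the IAO basis and charges are IAO charges, at B3LYP-D3(BJ)/def2-SVP. The change sits on C6, and the bond at C6 is N4-C6. N4-C6 at the transition state of the methyl member, 2.25 Å, is shorter than that bond at the transition state of the hydroxymethyl member, 2.32 Å. And the other forming bond, with the atoms at that end? The two members are about the same in the N7-C2 distance, the charge on N7 and the charge on C2, all at the transition state. How do the two bonds compare inside each member? N7-C2 at the transition state of the methyl member, 2.13 Å, is shorter than N4-C6, 2.25 Å, and N4-C6 at the transition state of the hydroxymethyl member, 2.32 Å, is longer than N7-C2, 2.11 Å. At the transition state of the hydroxymethyl member, N4-C6 is less advanced than N7-C2.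

What charge sits on N4 and C6? The methyl member carries a charge of -0.25 e on N4 at the transition state of the methyl member and a charge of 0.11 e on C6. The hydroxymethyl member carries a charge of -0.27 e on N4 at the transition state of the hydroxymethyl member and a charge of 0.09 e on C6.

Where on the path do these saddle points stand? The transition state is early in both members. And where does the step end? The reaction energy in electronic energy between the minima at the two ends of the path at ωB97M-V/def2-TZVP//B3LYP-D3(BJ)/def2-SVP in the gas phase for the hydroxymethyl member, -29.0 kcal/mol, is lower than that for the methyl member, -27.9 kcal/mol.

A second energy method is on hand for the barriers. The methyl member has a barrier for the methyl member of 18.6 kcal/mol in electronic energy above the complex of the two partners at B3LYP-D3(BJ)/def2-SVP in the gas phase. The hydroxymethyl member has a barrier for the hydroxymethyl member of 16.4 kcal/mol in electronic energy above the complex of the two partners at B3LYP-D3(BJ)/def2-SVP in the gas phase.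

Does the N4-C6 distance go along with the barrier here?

In this pair the lower barrier in electronic energy above the complex of the two partners at ωB97M-V/def2-TZVP//B3LYP-D3(BJ)/def2-SVP in the gas phase goes with the longer N4-C6 distance at the transition state.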